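Here is the step on the board, `C[C:1]#[N+:4][C-:7](c1c(F)c(F)c(F)c(F)c1F)[CH:6]=[CH2:5]>>C[C:1]1=[N:4][C:7](c2c(F)c(F)c(F)c(F)c2F)=[CH:6][CH2:5]1`, and these are the bonds to account for. C1-C5 forms, and it is the one new bond that the drawing shows. C1-N4 is drawn triple on the left and double on the right. C7-C6 rises to a double bond. C6-C5 drops to a single bond. As drawn, from left to right, this step is a 1,5-electrocyclisation of a C-vinyl nitrile ylide.

Let us read the left-hand structure slowly, atom by atom. A methyl group stands on C1, and C1 is joined to N4. N4 is joined to C7, and C7 carries two groups: the pentafluorophenyl group and the vinyl group, whose carbons are C6, bonded to C7, and C5, the methylene end. The drawing puts a plus on N4 and a minus on C7. On the left, C1 and C5 have no bond between them.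

Now the right-hand side. The structure there is a five-membered ring that carries the methyl group and the pentafluorophenyl group, with no formal plus or minus left in it. C1 keeps its methyl group, and C7 keeps its pentafluorophenyl group. C5 is now bonded to both C6 and C1. N4 is bonded to C1 by a double bond and to C7 by a single bond. The rest we take from the path, point by point along it.

Numbers need a convention, and ours is this: the level is B3LYP-D3(BJ)/def2-SVP in the gas phase and the energies are given in electronic energy, unless something else is named; a barrier is counted from the minimum at the reactant end of the path. The bond orders are of Wiberg's kind, in the IAO basis. The path runs in one stage.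

Our eye goes to C1 and C5, the two atoms that have to meet. Take C1-C5: 3% into the stretch of the path in which the bonds change, the electronic energy at B3LYP-D3(BJ)/def2-SVP in the gas phase stands at 7.8 kcal/mol above the minimum at the reactant end of the path; C1-C5 is 2.72 Å long (bond order 0.13).

Where does the transition state lie? The transition state comes at 32% of the stretch of the path in which the bonds change.

How high is it? The climb comes out as a barrier of 11.3 kcal/mol in electronic energy above the minimum at the reactant end of the path at B3LYP-D3(BJ)/def2-SVP in the gas phase. Beside it stands a barrier of 8.6 kcal/mol in electronic energy above the minimum at the reactant end of the path at ωB97M-V/def2-TZVP//B3LYP-D3(BJ)/def2-SVP in the gas phase.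

How far has the bond change come at that saddle point? Judged by how far the bond change has come at the transition state, 25% (under 40% early, over 60% late), the transition state is early; the per cent of the stretch says where it lies on the way, which is another measure.

And where along the stretch does the change in C1-C5 reach its midpoint? C1-C5 is half changed at 51% of the stretch of the path in which the bonds change.

We keep C6-C5 and C7-C6 in mind and look at the new bond once more. Back at C1-C5, 74% into the stretch of the path in which the bonds change, the electronic energy at B3LYP-D3(BJ)/def2-SVP in the gas phase stands at 8.5 kcal/mol below the minimum at the reactant end of the path; C1-C5 is 1.93 Å long (bond order 0.80). At 74% of that stretch the path is not yet at its end: the energy there lies 33.3 kcal/mol above the minimum at the product end of the path. The step has a reaction energy in electronic energy between the minima at the two ends of the path at B3LYP-D3(BJ)/def2-SVP in the gas phase that comes to -41.8 kcal/mol. B3LYP-D3(BJ)/def2-SVP puts this step's reaction energy too high: on the same geometries ωB97M-V/def2-TZVP gives -51.9 kcal/mol.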